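Bonds to make and break in `C=C(N)[N+:1](N)([O-:7])[CH2:9]C>>C=C(N)[N:1](N)[O:7][CH2:9]C`: C9-O7 forms, C9-N1 breaks. The steps classed with this one are steps that start from one molecule, taken from a public data set and computed anew; they share one pattern of bonds with it: a carbon-oxygen bond forms and a carbon-nitrogen bond breaks. For the class it counts which bonds change and which of them share an atom, nothing else in the molecule; no member has more than 10 non-hydrogen atoms. Notes on the reactant: it is neutral overall as drawn, with two formal charges on neighbouring atoms. N1 carries the plus charge and four substituents: O7, C9, an amino group and a vinyl carbon. That vinyl carbon holds a second amino group and a methylene end. O7 carries the minus charge and has N1 as its one neighbour. C9 is the methylene of an ethyl group, with two hydrogens and a methyl group on it, and N1 is its link to the rest of the molecule. C9 and O7 both sit on N1 in the reactant, and the two changing bonds share C9. One molecule goes in and one comes out: the ethyl group shifts across the neighbouring pair N1 and O7. New in the product is an ethoxy oxygen: O7 now bears the ethyl group and has two single bonds, one to N1 and one to C9. N1 now has three substituents, and both formal charges are gone. On geometries from B3LYP-D3(BJ)/def2-SVP throughout: electronic energies in the gas phase, with barriers from the minimum at the reactant end of the path. Between M06-2X/def2-TZVP and ωB97M-V/def2-TZVP this step's barrier moves by -2.6 kcal/mol: from 61.9 kcal/mol to 59.3 kcal/mol. Its class, 145 steps computed alike, has a median of -2.1 kcal/mol for that change, with eight of ten from -3.2 kcal/mol to +0.1 kcal/mol: this step lies inside that span. The class's median move, -2.1 kcal/mol, is smaller than the allowance, so it is the allowance that counts; for a next step computed alike expect the barrier at ωB97M-V/def2-TZVP within 2.2 kcal/mol of its barrier at M06-2X/def2-TZVP plus the class's median: the sum lay that near in eight of ten or more of the steps counted. Taken as it is, this step's barrier at M06-2X/def2-TZVP misses the one at ωB97M-V/def2-TZVP by 2.6 kcal/mol; the sum with the median, 59.8 kcal/mol, is 0.5 kcal/mol off, within the allowance. The 145 steps counted include this step.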